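In `CC(C)=[C:5]=[O:3]` two methyl groups sit on the carbon next to C5. That carbon is joined to C5 by a double bond, and C5 carries a second double bond, to O3. In `CC(C)[CH:4]=[C:6]=O` the atom C4 bears one hydrogen and an isopropyl group. A double bond joins C4 to C6, and C6 carries a second double bond, to an unlabelled oxygen. Each partner is therefore a ketene, with C5 as the doubly unsaturated carbon of the one and C6 as that of the other. The two partners differ only at the outer carbon: two methyl groups on the one, a hydrogen and an isopropyl group on the other.

The reaction ends at `CC(C)=[C:5]1[O:3][C:6](=O)[C@H:4]1C(C)C`. Every atom of both partners reappears in this product. Reading it atom by atom, C4 is now bonded to C5, and O3 is now bonded to C6. So C4-C5 forms and C6-O3 forms. C4-C6 drops to a single bond, and C5-O3 drops to a single bond.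

The product holds a four-membered ring of three carbons and one oxygen. C5 keeps its double bond to the carbon with the two methyl groups, and that carbon stands outside the ring. C6 keeps its double bond to the unlabelled oxygen and now also bears O3, which makes this part of the ring a cyclic ester. C4 carries its hydrogen and its isopropyl group as before, and the product is drawn with one defined configuration at that atom. The drawn structures stop there: they give neither the sequence of the bond changes nor the height of the barrier.

No structure was relaxed in a solvent: each number there rests on single points at the gas-phase geometries and is set against the gas phase; energies are electronic, at B3LYP-D3(BJ)/def2-SVP, the barrier counted from the complex of the two partners; 0.5 kcal/mol or less counts as about the same. The calculation finds a barrier of 26.1 kcal/mol in the gas phase for this step. Acetonitrile lowers the barrier by 5.7 kcal/mol in the conductor-like model and lowers it by 5.7 kcal/mol in SMD. Toluene lowers the barrier by 3.0 kcal/mol in the conductor-like model and lowers it by 2.6 kcal/mol in SMD. Of the two solvents in the conductor-like model, acetonitrile gives the lower barrier, by 2.7 kcal/mol. By charge is meant the IAO charge. The labelled atoms are C4, the carbon with the isopropyl group, C5 and C6, the carbons with two double bonds in the partners, and O3, the oxygen on C5; at them C4-C5 forms, C6-O3 forms, C4-C6 drops to a single bond and C5-O3 drops to a single bond. The labelled atoms bear about as much charge, whatever its sign, at the transition state as at the reactant end of the path: within 0.10 e. Take the 8,461 steps computed alike whose labelled atoms bear about as much charge, signs aside, at the transition state, within 0.10 e: in every 100 of them acetonitrile in the conductor-like model lowers the barrier in 54, leaves it about the same in 33 and raises it in 13; this step is among the 54 with the lower barrier; in SMD acetonitrile lowers this step's barrier.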